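What could our forecaster see? It saw the structures, the bonds that change and what was asked. What could it not see? Any number from the calculation, and that is the position you are in now. Here is the step as drawn: `CC(C)(c1ccc(cc1)CN/C(=N/C[c:2]1ccc([c:4]([cH:6]1)OC(C)C)NS(=O)(C)=O)S)C.[CH3:1]>>O(C(C)C)[C:4]1C(=CC=[C:2]([C@H:6]1[CH3:1])C/N=C(/NCc1ccc(C(C)(C)C)cc1)S)NS(=O)(C)=O`. What happens here is an addition of a small carbon radical to a carbon of a six-membered aromatic ring.

Read the labels with care. C1 is the carbon of the methyl radical. C6 is a ring carbon of the substrate that bears hydrogen, and it lies between C4 and C2. C4 carries the isopropoxy group, and C2 carries the side chain with the sulfur. In the product C6 is bonded to C1 and to its hydrogen, and the bonds C4-C6 and C6-C2 are drawn single. So one new bond forms, C6-C1, and two ring bonds drop to a single bond.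

How would you reason from here? The forecaster pictured an early transition state for so small and reactive a radical. It expected a long forming bond there. And the height of the barrier? The forecaster argued that the oxygen lone pair should help the developing radical at C4. It expected a smaller benefit from the alkyl group at C2. It guessed that the two substituents beside C6 would add a slight cost. The forecaster reasoned that joining two species into one should cost entropy and add to the electronic barrier.

Now for the calculation. From here on, energies are gas-phase free energy (low modes after Grimme, at 298 K and 1 atm), measured from the separated molecules. OrbMol v2 (a neural network potential) supplied the structures and energies.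

How high is the climb? This step carries an 18.0 kcal/mol barrier. The blind guess of 16.5 kcal/mol for the barrier lay 1.5 kcal/mol too low. For the step as a whole, the computation yields a -3.7 kcal/mol reaction energy between the separate, relaxed molecules of both sides. The barrier rests on one initial conformer.

Now look at the ring. It has C4-C6 of length 1.38 Å at the reactant end of the path and C6-C2 measuring 1.39 Å at the reactant end of the path. Next comes C4-C6 measuring 1.41 Å in the transition state, with C6-C2 at 1.42 Å at the transition state beside it. Then you have C4-C6 at 1.49 Å at the path's end and C6-C2 measuring 1.50 Å at the path's end, and the new bond shows a C6-C1 distance of 1.55 Å at the product end.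

How long is the forming bond at the transition state? The computed structure shows C6-C1 of length 2.17 Å in the transition state. The forecast of 2.30 Å for C6-C1 turned out 0.13 Å too long. The potential approximates ωB97M-V in def2-TZVPD. The energy of the separated reactants was raised by four tenths of a kcal/mol, to match DFT on related steps.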